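`CCOC(C)(C)[C:8]#[CH:6].C1CO[BH:9]O1`

I start with the drawing. The terminal carbon C6 carries one hydrogen. Its neighbour C8 is joined to a carbon that bears two methyl groups and an ethoxy group. The borane is a five-membered ring of one boron, two oxygens and two carbons. In that molecule, B9 holds two ring oxygens and the hydrogen H9. Now I write the step down: `CCOC(C)(C)[C:8]#[CH:6].C1CO[BH:9]O1>>CCOC(C)(C)[C:8](=[CH2:6])[B:9]1OCCO1`. The step drawn here, read from left to right, is a hydroboration of an alkyne by a free monomeric borane, boron and hydrogen adding to one side over four centres.

I read across the arrow and count the changes. C8-B9 forms. C6-H9 forms. B9-H9 breaks. So boron ends on C8, and H9 ends on C6. C8-C6 is drawn triple on the left and double on the right. Two bonds form and one breaks, all in the same step.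

Three questions are open. How high is the saddle point of this step? Which kind of energy do I mean when I say barrier? From which zero do I count it? I fix the convention now. Unless something else is named, an energy here is an electronic energy at ωB97M-V/def2-TZVP on geometries from B3LYP-D3(BJ)/def2-SVP in the gas phase and a barrier is counted from the separated molecules. The saddle point carries a barrier of 31.9 kcal/mol above the separated molecules, in electronic energy at ωB97M-V/def2-TZVP//B3LYP-D3(BJ)/def2-SVP in the gas phase. I keep that number as my reference and go through the kinds of energy one at a time.

I add the zero-point term. The step now has a barrier of 32.2 kcal/mol above the separated molecules, in electronic energy with zero-point energy at ωB97M-V/def2-TZVP//B3LYP-D3(BJ)/def2-SVP in the gas phase. Next comes enthalpy. Here the calculation has a barrier of 31.6 kcal/mol above the separated molecules, in enthalpy at ωB97M-V/def2-TZVP//B3LYP-D3(BJ)/def2-SVP in the gas phase. Then I go to free energy with harmonic modes. In that treatment the step has a barrier of 44.9 kcal/mol above the separated molecules, in free energy (harmonic, 1 atm) at ωB97M-V/def2-TZVP//B3LYP-D3(BJ)/def2-SVP in the gas phase. I change the treatment of the low modes, and the step has a barrier of 45.3 kcal/mol above the separated molecules, in free energy (low modes after Grimme, 1 atm) at ωB97M-V/def2-TZVP//B3LYP-D3(BJ)/def2-SVP in the gas phase.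

One choice remains. The standard state of a free energy for dissolved species is the fixed reference concentration at which each species is counted. I change that reference and return to harmonic modes. The step then has a barrier of 43.0 kcal/mol above the separated molecules, in free energy (harmonic, 1 M) at ωB97M-V/def2-TZVP//B3LYP-D3(BJ)/def2-SVP in the gas phase. I bring the low modes after Grimme back in. Now the step has a barrier of 43.4 kcal/mol above the separated molecules, in free energy (low modes after Grimme, 1 M) at ωB97M-V/def2-TZVP//B3LYP-D3(BJ)/def2-SVP in the gas phase.

Now the zero. Everything so far starts from the separated molecules. The two partners also meet in a complex, and that minimum stands at the reactant end of the path. It is a starting point of its own. I turn to it. The saddle point carries a barrier of 34.9 kcal/mol above the complex of the two partners, in electronic energy at ωB97M-V/def2-TZVP//B3LYP-D3(BJ)/def2-SVP in the gas phase. The same saddle point also carries a barrier of 36.7 kcal/mol above the complex of the two partners, in free energy (low modes after Grimme, 1 M) at ωB97M-V/def2-TZVP//B3LYP-D3(BJ)/def2-SVP in the gas phase.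

How far apart do the two zeros lie? Counted from the complex of the two partners the barrier in electronic energy at B3LYP-D3(BJ)/def2-SVP in the gas phase is 4.6 kcal/mol higher than counted from the separated molecules. One caution: in a basis of this size each partner borrows the other's basis functions once the two are close, which lowers the complex and the transition state by a few kcal/mol against the separated molecules (basis-set superposition).

Where does the step lead? The path ends at `C=C(B1OCCO1)C(C)(C)OCC`. The step has a reaction energy that comes to -46.1 kcal/mol between the minima at the two ends of the path, in electronic energy at ωB97M-V/def2-TZVP//B3LYP-D3(BJ)/def2-SVP in the gas phase. I also note a reaction energy that comes to -48.5 kcal/mol between the minima at the two ends of the path, in electronic energy at B3LYP-D3(BJ)/def2-SVP in the gas phase.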